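How high is the barrier in the single step below, and where does that step finish? The reaction as drawn is `c1(nn[nH]n1)NCc1cc(c(c(OC[CH:4]=[CH2:3])[c:7]1)OCc1ccccc1)Cl>>N(c1n[nH]nn1)Cc1[c:7]2c(OC[CH:4][CH2:3]2)c(c(c1)Cl)OCc1ccccc1`. In kind, the step is a six-membered ring closure by an aryl radical on an allyl group.

Consider first what the structures themselves show. In the reactant, C7 is the arene carbon drawn with an open valence and no hydrogen. One of its ring neighbours bears the ether oxygen of the allyl group. The other bears a methylene group, linked through an amine nitrogen to the tetrazole ring. The same benzene ring also carries chlorine and a benzyloxy group. C3 is the terminal alkene carbon, and C4 is its partner in the double bond.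

One bond forms as drawn: C3-C7. No bond breaks. C3-C4 falls to a single bond, and the open valence appears on C4 in the product. The ether oxygen and its methylene group become members of the new ring.

Two questions about geometry come next. How far apart are C3 and C7 in the transition structure, and how much has C3-C4 stretched there? The double bond appears in the reactant as C3-C4 at 1.32 Å at the start of the path. The forming bond stands as C3-C7 at 2.30 Å at the saddle, with the alkene bond as C3-C4 at 1.35 Å at the saddle point. The closed ring has C3-C4 measuring 1.48 Å at the path's end and C3-C7 at 1.52 Å in the path's last minimum.

What does this closure cost in energy? Behind the energies and geometries stands OrbMol v2, a neural network potential. Throughout, numbers mean gas-phase electronic energy, measured from the minimum at the start of the path. The calculation assigns this closure a 6.0 kcal/mol barrier. For the step as a whole, it finds a -37.8 kcal/mol reaction energy from the first minimum to the last. The path was traced from one starting conformer. The potential imitates ωB97M-V in def2-TZVPD.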